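`CC[N:4]=[N+:1]=[N-:7].C1CC[C:5](=[CH2:8])C1`

Four azides, one alkene: notes for later, reacting atoms first and what sits on them. The alkene in all four members is `C1CC[C:5](=[CH2:8])C1`. C5 is a ring carbon of a five-membered carbocycle, tied to two ring methylene groups and carrying no hydrogen. C8 is the outer end of the double bond, a methylene end with two hydrogens. The azide partner is a chain of three nitrogens: N4 carries the group, N1 stands in the middle with the formal plus charge, and N7 sits at the open end with the formal minus charge. The ethyl member's azide is `CC[N:4]=[N+:1]=[N-:7]`. The methylsulfonyl member has `CS(=O)(=O)[N:4]=[N+:1]=[N-:7]`, the methyl member has `C[N:4]=[N+:1]=[N-:7]`, and the vinyl member has `C=C[N:4]=[N+:1]=[N-:7]`.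

Only the group on N4 differs. N1 and N7 carry no group in any member, and N4 stands two bonds from N7. The variation therefore sits directly on a reacting atom, at one end of the azide. Sorting by the atom bonded to N4 gives three kinds. In the ethyl and methyl members it is a saturated carbon, and these two differ by one carbon that is not attached to N4. In the vinyl member it is a carbon of a carbon-carbon double bond. In the methylsulfonyl member it is a sulfur that also bears two oxygens and a methyl group.

The whole change, drawn for the ethyl member: `CC[N:4]=[N+:1]=[N-:7].C1CC[C:5](=[CH2:8])C1>>CC[N:4]1[N:1]=[N:7][C:5]2(CCCC2)[CH2:8]1`. Two bonds form, N4-C8 and N7-C5, and every member pairs the same ends. At the transition state the reacting atoms form a ring of five atoms in all four members. As drawn, N4-N1 drops to a single bond and C8-C5 drops to a single bond. The product of the ethyl member is `CC[N:4]1[CH2:8][C:5]2(CCCC2)[N:7]=[N:1]1`, where C5 is shared by the new ring and the old carbocycle. The other products, `CS(=O)(=O)[N:4]1[CH2:8][C:5]2(CCCC2)[N:7]=[N:1]1`, `C[N:4]1[CH2:8][C:5]2(CCCC2)[N:7]=[N:1]1` and `C=C[N:4]1[CH2:8][C:5]2(CCCC2)[N:7]=[N:1]1`, have the same ring system with their own groups on N4.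

What would one guess from these drawings alone? The forecaster reasoned that the two alkyl branches on C5 would raise the highest occupied orbital of the alkene. It reasoned that electrons would then flow mainly from the alkene into the azide. An azide with a lowered unoccupied orbital should then react fastest. Groups on N4 that withdraw electrons should give a lower barrier, and groups that donate electrons should give a higher one. The forecaster expected that the strongly withdrawing methylsulfonyl group would make N7 readier to bond to C5 and would give the lowest barrier. The vinyl group was thought to lower the unoccupied level somewhat through conjugation. The forecaster reasoned that charge developing on N4 would also spread into the vinyl group. It expected that the vinyl member would come clearly below the methyl and ethyl members but above the methylsulfonyl member. Methyl and ethyl were thought to be weakly donating groups, and the forecaster reasoned that they would give the two highest barriers. It expected that the slightly stronger donation of ethyl would put that member a little above the methyl member.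

Time for energies. What follows is electronic energy at ωB97M-V/def2-TZVP on geometries from B3LYP-D3(BJ)/def2-SVP in the gas phase, with each barrier counted from the separated molecules, wherever nothing else is named. For the four barriers, the blind forecast that the barriers would rise in the order the methylsulfonyl member, the vinyl member, the methyl member and the ethyl member holds as far as the calculation tells them apart: in rising order of the barrier in electronic energy above the separated molecules at ωB97M-V/def2-TZVP//B3LYP-D3(BJ)/def2-SVP in the gas phase: the methylsulfonyl member, 20.3 kcal/mol; the methyl member, 21.5 kcal/mol, and the ethyl member, 21.7 kcal/mol, and the vinyl member, 21.9 kcal/mol, about the same. The spread from member to member is a range of 1.6 kcal/mol between the lowest and the highest value of the barrier in electronic energy above the separated molecules at ωB97M-V/def2-TZVP//B3LYP-D3(BJ)/def2-SVP in the gas phase in the series.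

What else changes along with the barrier? Take the reaction energy first. In rising order of the reaction energy in electronic energy between the separate, relaxed molecules of the two sides at ωB97M-V/def2-TZVP//B3LYP-D3(BJ)/def2-SVP in the gas phase: the vinyl member, -34.6 kcal/mol; the methyl member, -32.8 kcal/mol, and the methylsulfonyl member, -32.3 kcal/mol, and the ethyl member, -32.1 kcal/mol, about the same.

Next, the gap between N7 and C5 at the saddle point. The optimised structures show an N7-C5 distance of 2.20 Å at the transition state of the methyl member and an N7-C5 distance of 2.19 Å at the transition state of the ethyl member. The other two show an N7-C5 distance of 2.19 Å at the transition state of the methylsulfonyl member and an N7-C5 distance of 2.17 Å at the transition state of the vinyl member.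

Now the two new bonds themselves. The bond orders are of Wiberg's kind, in the IAO basis, at B3LYP-D3(BJ)/def2-SVP. How far has the pair come in each member? On average the two forming bonds stand at 34% of their change in bond order at the transition state of the methyl member, and on average the two forming bonds stand at 35% of their change in bond order at the transition state of the ethyl member. On average the two forming bonds stand at 34% of their change in bond order at the transition state of the methylsulfonyl member, and on average the two forming bonds stand at 34% of their change in bond order at the transition state of the vinyl member. The transition state is early in all four members.

One quantity remains: how evenly do the two new bonds grow? The calculation arrives at a synchronicity of 1.00 at the transition state of the methyl member and a synchronicity of 1.00 at the transition state of the ethyl member. The remaining pair comes with a synchronicity of 0.98 at the transition state of the methylsulfonyl member and a synchronicity of 0.97 at the transition state of the vinyl member. Split by bond for the methylsulfonyl member, N4-C8 has covered 33% of the way to its product bond order at the transition state of the methylsulfonyl member, and N7-C5 has covered 35% of the way to its product bond order. For the vinyl member, N4-C8 has covered 33% of the way to its product bond order at the transition state of the vinyl member, and N7-C5 has covered 35% of the way to its product bond order.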